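In the reaction `[H]/N=C(\C#N)[NH:5][CH2:8][CH3:4]>>[H]/N=C(\C#N)[NH+:5]=[CH-:8].[CH4:4]`, the reacting carbons C8 and C4 make up the ethyl group on N5, and N5 is bonded to a carbon that bears a cyano group and an imino group. The class of this step gathers steps that start from one molecule, drawn from two public data sets and recomputed at one level, in each of which, as here, a carbon-hydrogen bond forms, a carbon-carbon bond breaks, a carbon-hydrogen bond breaks and a carbon-nitrogen single bond becomes a double bond. For the class it counts which bonds change and which of them share an atom, nothing else in the molecule; no member has more than 10 non-hydrogen atoms. The reactant `[H]/N=C(\C#N)[NH:5][CH2:8][CH3:4]` is a single neutral open-chain molecule. Its central carbon carries three groups: the imino group with its own hydrogen, the cyano group and N5. N5 bears one hydrogen and has single bonds to that central carbon and to C8. C8 is a methylene carbon with two hydrogens, H8 among them, and its remaining bond goes to C4, the carbon of the methyl group. Four bonds change in the same step. C8-H8 breaks, C4-C8 breaks, C4-H8 forms and C8-N5 rises to a double bond. The hydrogen in the new bond to C4 is H8, the one lost from C8. Two molecules result. One is methane, `[CH4:4]`, in which C4 bears the former H8 beside its three methyl hydrogens. The other is `[H]/N=C(\C#N)[NH+:5]=[CH-:8]`, in which C8 bears one hydrogen and a formal negative charge, while N5, doubly bonded to C8, bears a formal positive charge. At the saddle point, three of the four named atoms form a ring and the remaining one lies outside it. B3LYP-D3(BJ)/def2-SVP for energies, geometries and harmonic frequencies alike, an ideal gas at 298.15 K and 1 atm; in this class one molecule passes through the saddle point, and barriers count from the minimum at the reactant end of the path. Three terms lead from the electronic barrier to the free energy of activation: zero-point energy, thermal enthalpy, and minus the temperature times the entropy, each as a change. This step's barrier is 85.8 kcal/mol in electronic energy and 79.7 kcal/mol in free energy: a correction of -6.1 kcal/mol. -0.9 kcal/mol is the entropy term by itself: translation and nearly all rotation of the single molecule carry through to the saddle point unchanged. -5.5 kcal/mol is the median correction over 89 of the class's steps, and -6.4 kcal/mol to -4.3 kcal/mol holds four in five of them; the step told here lies inside that range. With 5.5 kcal/mol taken off, the electronic barrier met the barrier in free energy within 1.2 kcal/mol in at least four of five counted steps; the same serves for a further step of the class. The rule's answer for this step is 80.3 kcal/mol, the calculated barrier 79.7 kcal/mol; they part by 0.6 kcal/mol: inside the margin.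

How often such an estimate holds was counted on some computed cases of the class; for further cases it may hold less often.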